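My first thought would be the forecaster's: two hydrogens should leave as one molecule. I start from the drawing, `OC[C@H](O)[CH2:3]O[CH3:5]`. An ether oxygen sits between C3 and C5. C3 carries H3. C5 is the methyl carbon and carries H5. Next along the chain stand a carbon with a hydroxyl group and a hydroxymethyl end. The products are `OC[C@H](O)[CH:3]=[O+][CH2-:5]` and `[H][H]`. So C5-H5 breaks. C3-H3 breaks. H5-H3 forms. In the drawn product the oxygen has a formal positive charge and C5 a formal negative one.

Now the forecaster's chain of thought, kept short. The forecaster reasoned that two strong bonds to hydrogen would have to be given up in the same step. It reasoned that the payback should be poor, since the new hydrogen molecule would be joined only by a weak double bond to a positively charged oxygen beside an unsupported negative carbon. The forecaster concluded that the product would lie high in energy, so the barrier should be very high as well. The forecaster inferred that the saddle point should sit toward the product side, with both bonds to hydrogen clearly stretched. The forecaster judged H3 to be the more activated hydrogen, since its carbon would become doubly bonded to oxygen. It reasoned that C5 would end as a bare negative carbon, so C5-H5 should be stretched further than C3-H3. The two hydroxyl groups were thought to be spectators.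

That is the reasoning. Now I go through the calculation, geometry to begin with.

I need a starting length for each bond to hydrogen. The optimised reactant has C5-H5 at 1.11 Å at the reactant end of the path and C3-H3 at 1.11 Å. Then I move to the saddle point and take the methyl side. There I find C5-H5 at 1.91 Å at the transition state. On this length, the forecast of 1.66 Å for C5-H5 was 0.25 Å too short. Next the other carbon. Its bond to hydrogen appears as C3-H3 at 2.00 Å. The forecast of 1.52 Å for C3-H3 was 0.48 Å too short. I put the two side by side: C5-H5 at the transition state, 1.91 Å, is shorter than C3-H3, 2.00 Å. So the forecaster's guess that C5-H5 would be stretched further than C3-H3 does not hold. The pair of hydrogens is what remains, and the same structure has H5-H3 at 0.83 Å at the transition state. For reference, the free molecule ends with H5-H3 at 0.77 Å at the product end of the path.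

Lengths are one measure. Bond orders are another, and I fix the convention: the bond orders are of Wiberg's kind, in the IAO basis and the charges are IAO charges, at B3LYP-D3(BJ)/def2-SVP. I ask how far each bond has come. C5-H5 has made 85% of its change in bond order at the transition state, and C3-H3 has made 86% of its change in bond order. For the new bond, H5-H3 has made 83% of its change in bond order. The comparison across the three is this: H5-H3, C5-H5 and C3-H3 are about equally far along at the transition state. Where the saddle point stands along the path is the question now: the blind forecast that the transition state would be late holds: the saddle point is late.

I check the shape of the path. The path has a single stage.

Energy is left. I set the convention down once: energies are given in electronic energy at ωB97M-V/def2-TZVP//B3LYP-D3(BJ)/def2-SVP in the gas phase, unless something else is named, and a barrier is counted from the minimum at the reactant end of the path. What does the product cost? The computed answer is a reaction energy of 87.1 kcal/mol in electronic energy between the minima at the two ends of the path at ωB97M-V/def2-TZVP//B3LYP-D3(BJ)/def2-SVP in the gas phase. How high is the climb? The calculation finds a barrier in electronic energy above the minimum at the reactant end of the path at ωB97M-V/def2-TZVP//B3LYP-D3(BJ)/def2-SVP in the gas phase that comes to 87.8 kcal/mol. Against that number, the blind forecast of 98.0 kcal/mol for the barrier in electronic energy above the minimum at the reactant end of the path at ωB97M-V/def2-TZVP//B3LYP-D3(BJ)/def2-SVP in the gas phase was 10.2 kcal/mol too high.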